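Notes to self on the ring opening of a methoxy azirine by carbon dioxide. What the forecaster could see: the two drawn reactants, the drawn product, the list of bonds that change, and the method. What it could not see: any energy, any length, any bond order from the calculation.

The whole step is `C[O:2][C:9]1=[N:7][CH:4]1C.O=[C:5]=[O:6]>>C[O:2][C:5](=O)[O:6][CH:4](C)[C:9]#[N:7]`. For the names, partner A is `O=[C:5]=[O:6]`, which bears C5 and O6, and partner B is `C[O:2][C:9]1=[N:7][CH:4]1C`, which bears O2, C4, N7 and C9. Reading the drawings only: partner B is a ring of three atoms, C4, N7 and C9, with a methoxy group attached through O2 at C9 and a methyl group on C4. C5-O2 forms and C4-O6 forms. C4-N7 breaks and O2-C9 breaks. What stays behind at C9 and N7 is drawn as a cyano group in the product `C[O:2][C:5](=O)[O:6][CH:4](C)[C:9]#[N:7]`, and C5 ends up as the carbon of a carbonate. The reacting atoms make a ring of six atoms at the saddle point.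

Now the forecast, retold briefly. The forecaster pictured the opening of the ring bond as heterolytic, with positive character expected on C4. It reasoned that the methyl group would stabilise that carbon only weakly. The forecaster thought that O6 would be a poor nucleophile for picking up C4. It argued that the cleavage should go some way before the new bonds pay anything back, so the barrier was expected to reflect that cost. The forecaster judged that this cost would still stay below that of a free charge-separated species. On geometry, the forecaster reasoned that the breaking of the ring bond would run in front, so C4-N7 should be clearly stretched at the saddle point. It thought that the methoxy transfer would trail, so C5-O2 should still be long there. With cleavage going and the new bonds only partly made, the forecaster concluded that the saddle point would lie in the middle of the path.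

On to the geometry from the calculation. I start with the ring bond, which begins with C4-N7 measuring 1.58 Å at the reactant end of the path. The optimised saddle point has C4-N7 measuring 2.30 Å at the transition state. On that stretch, the forecast of 2.05 Å for C4-N7 came out 0.25 Å too short. Next the methoxy transfer: the same structure shows C5-O2 measuring 1.78 Å, and the bond ends with C5-O2 measuring 1.34 Å at the product end of the path. The blind forecast of 1.95 Å for C5-O2 at the transition state came out 0.17 Å too long. For my own reference the other two are C4-O6 measuring 2.05 Å and O2-C9 measuring 1.55 Å.

A convention before going on: by bond order is meant the Wiberg bond order in the IAO basis, by charge the IAO charge, at B3LYP-D3(BJ)/def2-SVP. Bond by bond, C4-N7 has covered 65% of the way to its product bond order at the transition state, and O2-C9 has covered 41% of the way to its product bond order. For the two new bonds, C5-O2 has covered 39% of the way to its product bond order, and C4-O6 has covered 30% of the way to its product bond order. Within this set, C4-N7 is further along than C5-O2 at the transition state, and C4-N7 is further along than C4-O6 at the transition state. The summary figure to remember: on average the four forming and breaking bonds stand at 44% of their change in bond order at the transition state. As to where the saddle point lies, the blind forecast that the transition state would be central holds: the transition state is central. Also worth noting for the course of the step: along the path the bonds change in one stage.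

A look at the flow of charge: partner A has taken up 0.14 e of charge at the transition state. Among the frontier orbitals, the gap from the HOMO of partner B to the LUMO of partner A at B3LYP-D3(BJ)/def2-SVP, 8.0 eV, is smaller than the gap from the HOMO of partner A to the LUMO of partner B at B3LYP-D3(BJ)/def2-SVP, 10.9 eV.

Finally the energies. Convention: barriers are counted from the complex of the two partners; unless something else is named they are given in electronic energy, in the gas phase, at ωB97M-V/def2-TZVP//B3LYP-D3(BJ)/def2-SVP. Across the step the calculation finds a -22.0 kcal/mol reaction energy in electronic energy between the minima at the two ends of the path at ωB97M-V/def2-TZVP//B3LYP-D3(BJ)/def2-SVP in the gas phase. The climb comes out as a barrier in electronic energy above the complex of the two partners at ωB97M-V/def2-TZVP//B3LYP-D3(BJ)/def2-SVP in the gas phase that comes to 57.4 kcal/mol. Concerning this height, the blind forecast of 33.0 kcal/mol for the barrier in electronic energy above the complex of the two partners at ωB97M-V/def2-TZVP//B3LYP-D3(BJ)/def2-SVP in the gas phase came out 24.4 kcal/mol too low.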